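Take nothing on trust, and begin at the reactant end of the path, with the two partners as drawn: `CS(=O)(=O)[N:8]=[N+:2]=[N-:1]` and `FC(F)(F)[C:6]#[CH:7]`. The step as a whole runs `CS(=O)(=O)[N:8]=[N+:2]=[N-:1].FC(F)(F)[C:6]#[CH:7]>>CS(=O)(=O)[n:8]1[n:2][n:1][cH:7][c:6]1C(F)(F)F`. As drawn, from left to right, this step is a 1,3-dipolar cycloaddition of an azide to an alkyne.

Check the drawing atom by atom. The azide is a chain of three nitrogens: N8 carries the methylsulfonyl group, N2 stands in the middle with its formal positive charge, and N1 is the terminal atom with its formal negative charge. The alkyne has two carbons joined by a triple bond: C6 carries the trifluoromethyl group and C7 carries the hydrogen. In the reactants, N8 and C6 belong to different molecules, as do N1 and C7. In the product, N8 is joined to C6 and N1 is joined to C7. Two bonds form, N8-C6 and N1-C7. N2 stays between N8 and N1, and it is bonded to neither carbon. The hydrogen stays on C7, and the trifluoromethyl group stays on C6. The drawn product holds a five-membered ring, with the methylsulfonyl group and the trifluoromethyl group on neighbouring ring atoms.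

A drawing settles connections alone. Distances and energies need a calculation, and its terms come next. What follows is electronic energy at B3LYP-D3(BJ)/def2-SVP in the gas phase, with each barrier counted from the complex of the two partners, wherever nothing else is named. For the bonds, the charges are IAO charges and the bond orders are of Wiberg's kind, in the IAO basis.

Now the doubts, one at a time. Where does the transition state lie? The transition state is reached at 34% of the stretch of the path in which the bonds change. What do the two new bonds, N8-C6 and N1-C7, measure at that place? 34% of the way along the stretch of the path in which the bonds change, the electronic energy at B3LYP-D3(BJ)/def2-SVP in the gas phase lies 18.5 kcal/mol above the complex of the two partners; N8-C6 measures 2.16 Å (bond order 0.27), N1-C7 measures 2.13 Å (0.33). How much of their change in bond order have N8-C6 and N1-C7 made there? The two forming bonds have made 23% of their change in bond order at the transition state, on average: by that measure (under 40% early, over 60% late) it is early; where it lies on the way, in per cent of the stretch, is another measure. How high is the barrier, and what does a second level make of it? The computed answer is an 18.5 kcal/mol barrier at B3LYP-D3(BJ)/def2-SVP in the gas phase, in electronic energy, above the complex of the two partners. Beside it stands a 23.2 kcal/mol barrier at ωB97M-V/def2-TZVP//B3LYP-D3(BJ)/def2-SVP in the gas phase, in electronic energy, above the complex of the two partners. One check on the path as a whole: the path has a single stage.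

Back to the atoms N8 and C6, and N1 and C7. What do these pairs measure further along the stretch? 96% of the way along the stretch of the path in which the bonds change, the electronic energy at B3LYP-D3(BJ)/def2-SVP in the gas phase lies 40.4 kcal/mol below the complex of the two partners; N8-C6 measures 1.52 Å (bond order 1.09), N1-C7 measures 1.41 Å (1.26). At 96% of that stretch the path is not yet at its end: the energy there lies 21.5 kcal/mol above the minimum at the product end of the path. For the whole step the calculation gives a reaction energy of -61.9 kcal/mol at B3LYP-D3(BJ)/def2-SVP in the gas phase, in electronic energy, between the minima at the two ends of the path.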